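The methyl member is drawn as `C[C:4](C)=[C:6]=O.C[C:2]#[CH:1]>>C[C:4]1(C)[C:6](=O)[CH:1]=[C:2]1C`, and the chloro member as `C[C:4](C)=[C:6]=O.Cl[C:2]#[CH:1]>>C[C:4]1(C)[C:6](=O)[CH:1]=[C:2]1Cl`.

Taken from left to right as drawn, each of the two reactions is a [2+2] cycloaddition of a ketene with an alkyne to a cyclobutenone.

The single change between the two structures is the group on C2: the methyl member carries a methyl group there, the chloro member a chlorine atom. On the left-hand side of each reaction stand two separate molecules: the ketene `C[C:4](C)=[C:6]=O`, the same in both, with its C4-C6 double bond, and an alkyne, `[CH:1]#[C:2]C` or `[CH:1]#[C:2]Cl`, with a triple bond between C1 and C2. On the right-hand side stands one molecule, the cyclobutenone `C[C:2]1=[CH:1][C:6](=O)[C:4]1(C)C` or `C[C:4]1(C)[C:6](=O)[CH:1]=[C:2]1Cl`, a four-membered ring. Two bonds are new on this side: C4-C2 and C6-C1 form. C4-C6 drops to a single bond, and C1-C2 drops from a triple to a double bond. The changed group sits directly on an atom whose bonds change: on the left-hand side on the alkyne carbon C2, on the right-hand side on the ring carbon C2, which is bonded to C4 and C1.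

Reactants and products keep their gas-phase structures, and the solvent model is applied to these in a single-point calculation; one definition serves both members: right-hand side less left-hand side, taken between the separate, relaxed molecules of the two sides; lower means more negative or less positive, and a lower member is named only where the two differ by more than 1.0 kcal/mol; the level B3LYP-D3(BJ)/def2-SVP and electronic energy are common to the four reaction energies. The methyl member's reaction energy in the gas phase amounts to -46.4 kcal/mol, the chloro member's to -55.1 kcal/mol, so that the chloro member lies 8.7 kcal/mol lower. Taken in a conductor-like polarizable continuum model of acetonitrile, the reaction energy is -46.7 kcal/mol in the methyl member's case and -55.4 kcal/mol in the chloro member's; the chloro member's reaction energy is the lower of the two, by 8.7 kcal/mol. Run the chloro member's reaction forwards and the methyl member's backwards, on paper: the energy of that exchange is the chloro member's reaction energy less the methyl member's. The shifts from the gas phase to the conductor-like model of acetonitrile are -0.3 kcal/mol (the methyl member) and -0.3 kcal/mol (the chloro member): the difference stays at -8.7 kcal/mol, the same to the tenth. For 83 counted pairs from 74 reactions of the class, by size, reaction energies shift by 0.8 kcal/mol in the median and differences change by 0.8 kcal/mol; eight in ten differences change by no more than 1.8 kcal/mol; a lower member can be named in the gas phase in 77 pairs: in the conductor-like model of acetonitrile the same member is lower in 72, the other in none, and the call is too close in 5; the pairs counted for the class include this pair. If a pair is a new one of this class, the difference in the conductor-like model of acetonitrile can be put equal to the one in the gas phase, a rule that is off by 1.8 kcal/mol or less eight times out of ten; of the 77 ranked pairs the ranking survives in 72; here the difference is no steadier than a single reaction energy, whose median shift is 0.8 kcal/mol against 0.8 kcal/mol; what is measured is the change of medium, not the error of the continuum model. The rule holds exactly here: the difference is the same to the tenth at both settings; the ranking is the same both times: the chloro member lies lower in the gas phase and in the conductor-like model of acetonitrile.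

How often such an estimate holds was counted on some computed cases of the class; for further cases it may hold less often.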